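Student: What can I read off the structures of this step, atom by atom?

Tutor: Take the step as drawn: `[N-:3]=[N+:4]=[O:8].C[C:2]#[C:6]Cc1ccccc1>>C[c:2]1[o:8][n:4][n:3][c:6]1Cc1ccccc1`. The step drawn here, read from left to right, is a 1,3-dipolar cycloaddition of nitrous oxide to an alkyne.

On the alkyne, C2 carries a methyl group and C6 carries a benzyl group, whose methylene carbon links C6 to a phenyl ring. Neither alkyne carbon bears a hydrogen. Nitrous oxide is a chain of three atoms: N3 is the terminal nitrogen with the negative formal charge, N4 is the central nitrogen with the positive formal charge, and O8 is the terminal oxygen, doubly bonded to N4. The two ends of this chain, N3 and O8, are the atoms that meet the alkyne. O8 bonds to C2, the carbon with the methyl group, and N3 bonds to C6, the carbon with the benzyl group, so O8-C2 and N3-C6 are the two new bonds. C2-C6, drawn as a triple bond in the alkyne, is a ring bond in the product, where C2, O8, N4, N3 and C6 are linked in one ring.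

The barriers told here are electronic energies, all at B3LYP-D3(BJ)/def2-SVP; a barrier is counted from the separated molecules; the geometries are those optimised in the gas phase, and a solvent model enters by single-point energies on them. This step has a barrier of 23.0 kcal/mol in the gas phase and one of 23.9 kcal/mol in a conductor-like polarizable continuum model of toluene; the shift with the change of medium is +0.9 kcal/mol. Looking at all 99 counted steps of this class, a median shift of +1.0 kcal/mol is found, and a span of +0.8 kcal/mol to +1.3 kcal/mol for eight of ten; this step is one of the counted; it lies within that span. Where a further step of this class comes in, the barrier in the conductor-like model of toluene is estimated as the one in the gas phase plus 1.0 kcal/mol; the margin that goes with the estimate is 0.3 kcal/mol, the farthest that the span runs from its median; the margin takes up the spread of the shift: how near a continuum model comes to a real solvent is another matter. Carried out on this step, the rule gives 23.0 kcal/mol plus 1.0 kcal/mol, that is 24.0 kcal/mol; the barrier computed in the conductor-like model of toluene is 23.9 kcal/mol; the two lie 0.1 kcal/mol apart, inside the margin; had nothing been added, 0.9 kcal/mol would lie between the two.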